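Which bonds have to be made and broken when nitrous oxide and benzyl acrylate combine in `[N-:4]=[N+:5]=[O:8].O=C(OCc1ccccc1)[CH:2]=[CH2:1]>>O=C(OCc1ccccc1)[C@@H:2]1[O:8][N:5]=[N:4][CH2:1]1`, and what stands at the reacting atoms?

As drawn, from left to right, this step is a 1,3-dipolar cycloaddition of nitrous oxide to an alkene.

Two bonds form: O8-C2, from the oxygen end of nitrous oxide to the alkene carbon that carries the ester group, and N4-C1, from the terminal nitrogen to the methylene end of the alkene. No bond breaks outright, and no atom leaves either molecule. C2-C1 drops to a single bond. O8-N5 drops to a single bond.

In the reactant `[N-:4]=[N+:5]=[O:8]`, a chain of three atoms, N4 carries a formal negative charge, the central N5 carries a formal positive charge, and O8 is uncharged. In the reactant `[CH2:1]=[CH:2]C(=O)OCc1ccccc1`, C2 and C1 are the two carbons of the alkene, and C2 is joined directly to the carbonyl carbon of the benzyl ester. In the product `O=C(OCc1ccccc1)[C@H:2]1[CH2:1][N:4]=[N:5][O:8]1`, a single molecule, both formal charges are gone. Its five-membered ring is closed by the two new bonds and holds the atoms C2, O8, N5, N4 and C1 in that order. C2 is a stereocentre as drawn, with the ester group outside the ring.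

The two reaction energies told here are taken between the separate, relaxed molecules of the two sides, as the product side's energy less the reactant side's; the class is one in which two molecules become one; geometries, harmonic frequencies and energies are all computed at B3LYP-D3(BJ)/def2-SVP in the gas phase. This step's reaction energy is -4.2 kcal/mol in electronic energy and -1.4 kcal/mol with zero-point energy: a correction of +2.8 kcal/mol. Zero-point energy is what vibrations hold even at absolute zero; where two molecules join, part of their translation and rotation turns into new vibrations, which add to the product side's zero-point energy. Over 22,029 computed steps of every class in which two molecules become one (up to 28 non-hydrogen atoms), the median correction is +4.5 kcal/mol, four in five from +3.4 kcal/mol to +5.6 kcal/mol; so a step of no known class is estimated by its electronic reaction energy plus 4.5 kcal/mol, with 1.1 kcal/mol as the margin. That margin comes from the classes counted, most of them cycloadditions, and holds less often outside them. Within the class, over 152 counted steps, the correction has its median at +3.0 kcal/mol; +2.5 kcal/mol to +3.4 kcal/mol holds four of five; the step told here stands inside that range. On a further step of the class the estimate of the reaction energy with zero-point energy is its electronic reaction energy plus 3.0 kcal/mol, give or take 0.5 kcal/mol, as far as that range reaches from the median; what the margin covers is the correction's spread, not the error of a reaction energy. The coarser rule, worked on this step, gives 0.3 kcal/mol where the calculation has -1.4 kcal/mol: 1.7 kcal/mol apart, outside the coarser rule's margin of 1.1 kcal/mol. The class's rule, worked likewise: -4.2 kcal/mol plus 3.0 kcal/mol gives -1.2 kcal/mol, 0.2 kcal/mol from the computed -1.4 kcal/mol, inside the class's margin of 0.5 kcal/mol; the nearer estimate is the class's.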